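Let us put the step on the board as drawn: `CC(C)(C)/[CH:7]=[CH:2]\[CH2:8][O:5][C:3](C(F)(F)F)=[NH:4]>>CC(C)(C)[C@@H:7]([CH:2]=[CH2:8])[NH:4][C:3](C(F)(F)F)=[O:5]`. C7 carries a tert-butyl group and one hydrogen, and it is double-bonded to C2. C3 carries a trifluoromethyl group and is bonded to both O5 and N4. C8 is the methylene end, bonded to O5 and to C2.

As drawn, from left to right, this step is a [3,3]-sigmatropic rearrangement of an allylic imidate to an amide (the Overman type).

So N4-C7 forms and O5-C8 breaks. C3-O5 rises to a double bond, N4-C3 drops to a single bond, C8-C2 rises to a double bond and C2-C7 drops to a single bond. The saddle point in the calculation is a chair, with the reacting atoms in a ring of six.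

What do we make of the groups? The forecaster reasoned that the tert-butyl group on C7 would cost energy at the forming N4-C7 bond. It reasoned that the Z alkene would push that large group into a tighter position and raise the barrier. The forecaster thought the trifluoromethyl group on C3 should change the barrier only slightly, because a less nucleophilic nitrogen would be offset by a weaker carbon-oxygen bond and a stabilised carbonyl, but it was mistaken about the carbonyl, which an attached trifluoromethyl group tends to destabilise.

The forecaster argued that the amide carbon-oxygen double bond would be much stronger than the imidate carbon-nitrogen double bond. It argued, mistakenly, that a carbon-nitrogen single bond replacing a carbon-oxygen single bond should help as well, though the carbon-nitrogen bond is typically the weaker of the two. It expected the move of the alkene to a terminal vinyl group to cost some energy, and it expected the quaternary neighbour of the stereocentre to temper the gain slightly. The forecaster concluded that the step should release energy overall.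

Now the barrier itself. What follows is electronic energy at ωB97M-V/def2-TZVP on geometries from B3LYP-D3(BJ)/def2-SVP in the gas phase, with each barrier counted from the reactant at its lowest located minimum, wherever nothing else is named. The calculation gives a barrier that comes to 38.2 kcal/mol above the reactant at its lowest located minimum, in electronic energy at ωB97M-V/def2-TZVP//B3LYP-D3(BJ)/def2-SVP in the gas phase. The blind forecast of 28.0 kcal/mol for the barrier in electronic energy above the reactant at its lowest located minimum at ωB97M-V/def2-TZVP//B3LYP-D3(BJ)/def2-SVP in the gas phase was 10.2 kcal/mol too low.

From where do we count? The minimum at the reactant end of the path is a starting point of its own, and from it we write down a barrier that comes to 38.2 kcal/mol above the minimum at the reactant end of the path, in electronic energy at ωB97M-V/def2-TZVP//B3LYP-D3(BJ)/def2-SVP in the gas phase.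

Next we hold the structures still and change the method. Keeping the structures of the saddle point and of the minima on both sides as B3LYP-D3(BJ)/def2-SVP gave them, the barrier in electronic energy above the reactant at its lowest located minimum in the gas phase is 33.3 kcal/mol at B3LYP-D3(BJ)/def2-SVP, 35.5 kcal/mol at B3LYP/6-31G(d), 36.9 kcal/mol at ωB97X-D/6-311+G(d,p), 39.7 kcal/mol at ωB97X-D/def2-SVP and 38.2 kcal/mol at ωB97M-V/def2-TZVP.

We take the shifts one at a time. In electronic energy in the gas phase, the change from B3LYP-D3(BJ)/def2-SVP to B3LYP/6-31G(d)//B3LYP-D3(BJ)/def2-SVP raises the barrier, counted from the reactant at its lowest located minimum, by 2.2 kcal/mol. Next, in electronic energy in the gas phase, the change from B3LYP-D3(BJ)/def2-SVP to ωB97X-D/6-311+G(d,p)//B3LYP-D3(BJ)/def2-SVP raises the barrier, counted from the reactant at its lowest located minimum, by 3.6 kcal/mol. And on the board beside them, in electronic energy in the gas phase, the change from B3LYP-D3(BJ)/def2-SVP to ωB97X-D/def2-SVP//B3LYP-D3(BJ)/def2-SVP raises the barrier, counted from the reactant at its lowest located minimum, by 6.4 kcal/mol.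

Where does the step lead? The step has a reaction energy of -20.4 kcal/mol between the reactant and the product, each at its lowest located minimum, in electronic energy at ωB97M-V/def2-TZVP//B3LYP-D3(BJ)/def2-SVP in the gas phase. The path has a reaction energy of -20.4 kcal/mol between the minima at the two ends of the path, in electronic energy at ωB97M-V/def2-TZVP//B3LYP-D3(BJ)/def2-SVP in the gas phase. The geometries come with a reaction energy of -21.6 kcal/mol between the minima at the two ends of the path, in electronic energy at B3LYP-D3(BJ)/def2-SVP in the gas phase. The blind forecast of -17.0 kcal/mol for the reaction energy in electronic energy between the reactant and the product, each at its lowest located minimum at ωB97M-V/def2-TZVP//B3LYP-D3(BJ)/def2-SVP in the gas phase was 3.4 kcal/mol too high.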